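Let us put `[H]/[N:6]=[CH:7]/OCC=O` on the board and read what hangs on the reacting atoms. C7 is the imine carbon. It carries the hydrogen H7, it is doubly bonded to N6, and it is singly bonded to an ether oxygen. That oxygen leads through a methylene group to an aldehyde at the end of the chain. N6 has one hydrogen of its own. The product we draw as `O=CC[O+]=[C-:7][NH2:6]`: N6 is now an amino nitrogen with two hydrogens, and C7 has no hydrogen and bears a formal negative charge next to a formally positive oxygen.

Which bonds must change? C7-H7 breaks. N6-H7 forms. H7 moves to the neighbouring atom, so the reacting atoms H7, C7 and N6 make a ring of three at the transition state.

What would one expect with only the structures in hand? The forecaster reasoned that the step should climb to a product lying above the reactant, and that the barrier should exceed that climb. It reasoned that donation from the amino nitrogen and the ether oxygen should steady the divalent carbon, and that the same donation should make the return shift reluctant. The forecaster expected the distant aldehyde to matter hardly at all for the barrier. The forecaster argued that the transition state should look like the product, with H7 expected close to N6. It thought that the migrating hydrogen would loosen from carbon before it binds to nitrogen. The forecaster pictured a single saddle, and it expected no intermediate along the way.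

Now we walk the path from the reactant end. Two conventions go up on the board before anything else. On the energies, energies are given in electronic energy at B3LYP-D3(BJ)/def2-SVP in the gas phase, unless something else is named, and a barrier is counted from the minimum at the reactant end of the path. For the bonds, by bond order is meant the Wiberg bond order in the IAO basis.

We stop where H7 stands between its two partners, and we look at both of its distances: at 29% of the stretch of the path in which the bonds change the electronic energy at B3LYP-D3(BJ)/def2-SVP in the gas phase is 80.2 kcal/mol above the minimum at the reactant end of the path, with N6-H7 at 1.41 Å (bond order 0.26), C7-H7 at 1.24 Å (0.66).

Where does the top of the path lie? For that top the calculation gives a barrier of 83.0 kcal/mol in electronic energy above the minimum at the reactant end of the path at B3LYP-D3(BJ)/def2-SVP in the gas phase. On the same geometries, the second method yields a barrier of 81.2 kcal/mol in electronic energy above the minimum at the reactant end of the path at ωB97M-V/def2-TZVP//B3LYP-D3(BJ)/def2-SVP in the gas phase. As for the height, the blind forecast of 68.0 kcal/mol for the barrier in electronic energy above the minimum at the reactant end of the path at B3LYP-D3(BJ)/def2-SVP in the gas phase was 15.0 kcal/mol too low.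

How far have the bond changes come at the saddle point? The blind forecast that the transition state would be late does not hold: judged by how far the bond changes have come, the transition state is central.

Next we ask about the sequence of the two bonds to H7. The forecast that C7-H7 would change before N6-H7 along the path stays open: the calculation does not settle it.

Then we go on toward the product end and look again at where H7 sits between C7 and N6: at 96% of the stretch of the path in which the bonds change the electronic energy at B3LYP-D3(BJ)/def2-SVP in the gas phase is 62.6 kcal/mol above the minimum at the reactant end of the path, with N6-H7 at 1.06 Å (bond order 0.81), C7-H7 at 1.66 Å (0.09).

One question remains, the number of events along this path, and here the blind forecast that the path would run in one stage holds: the path runs in one stage.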